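In `C[CH2:6][CH3:5]` the two reacting carbons are C6, which carries the methyl group, and C5, the end carbon bonded to it. H6 sits on C6 and H5 on C5. In `N/[CH:7]=[CH:4]/N` the two reacting carbons are C7 and C4, and each of them carries an amino group.

What has to change? The whole step is `C[CH2:6][CH3:5].N/[CH:7]=[CH:4]/N>>C[CH:6]=[CH2:5].N[CH2:7][CH2:4]N`. H6-C4 and H5-C7 form, while C6-H6 and C5-H5 break. C6-C5 rises to a double bond and C4-C7 drops to a single bond. The products are `C=CC` and `NCCN`.

Which structures do the energies rest on? At the saddle point the reacting atoms form a ring of six atoms. That saddle point and the minima on both sides were optimised at B3LYP-D3(BJ)/def2-SVP. Every other level in this text is a single point on those geometries.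

How high is the barrier at the level of the geometry, and what is the reaction energy there? The level is B3LYP-D3(BJ)/def2-SVP in the gas phase and the energies are given in electronic energy, unless something else is named; a barrier is counted from the separated molecules. The calculation gives a barrier of 49.3 kcal/mol in electronic energy above the separated molecules at B3LYP-D3(BJ)/def2-SVP in the gas phase. Beside it stands a 7.8 kcal/mol reaction energy in electronic energy between the separate, relaxed molecules of the two sides at B3LYP-D3(BJ)/def2-SVP in the gas phase.

What do those geometries give at the next level? The computed barrier is a barrier of 55.2 kcal/mol in electronic energy above the separated molecules at B3LYP/def2-SVP//B3LYP-D3(BJ)/def2-SVP in the gas phase, and with it comes an 8.2 kcal/mol reaction energy in electronic energy between the separate, relaxed molecules of the two sides at B3LYP/def2-SVP//B3LYP-D3(BJ)/def2-SVP in the gas phase. In electronic energy in the gas phase, the change from B3LYP-D3(BJ)/def2-SVP to B3LYP/def2-SVP//B3LYP-D3(BJ)/def2-SVP raises the barrier, counted from the separated molecules, by 5.9 kcal/mol.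

What do they give with another functional and another basis set? Here the calculation has a barrier of 56.2 kcal/mol in electronic energy above the separated molecules at M06-2X/def2-TZVP//B3LYP-D3(BJ)/def2-SVP in the gas phase. The reaction side shows a 5.4 kcal/mol reaction energy in electronic energy between the separate, relaxed molecules of the two sides at M06-2X/def2-TZVP//B3LYP-D3(BJ)/def2-SVP in the gas phase. In electronic energy in the gas phase, the change from B3LYP-D3(BJ)/def2-SVP to M06-2X/def2-TZVP//B3LYP-D3(BJ)/def2-SVP raises the barrier, counted from the separated molecules, by 6.9 kcal/mol.

One level remains. What does it give? On those geometries the calculation yields a barrier of 56.5 kcal/mol in electronic energy above the separated molecules at ωB97M-V/def2-TZVP//B3LYP-D3(BJ)/def2-SVP in the gas phase, and for the two sides of the reaction there is a 5.0 kcal/mol reaction energy in electronic energy between the separate, relaxed molecules of the two sides at ωB97M-V/def2-TZVP//B3LYP-D3(BJ)/def2-SVP in the gas phase. In electronic energy in the gas phase, the change from B3LYP-D3(BJ)/def2-SVP to ωB97M-V/def2-TZVP//B3LYP-D3(BJ)/def2-SVP raises the barrier, counted from the separated molecules, by 7.3 kcal/mol.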